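What changes in the step `C[C:9](=O)[C@:2]1(C)[CH:3]=[CH:7][C:5](c2ccc(F)cc2)=[CH:1]1>>C[C:9](=O)[C@H:3]1[C:2](C)=[CH:1][C:5](c2ccc(F)cc2)=[CH:7]1`, and what barrier belongs to it? C2 of the reactant bears an acetyl group, bonded through its carbonyl carbon C9, and a methyl group, and it has no hydrogen. Next to it stand C3 and C1, each with one hydrogen. C7, the other neighbour of C3, also has one hydrogen, and C5, between C7 and C1, bears a para-fluorophenyl group. The step drawn here, read from left to right, is a [1,5]-sigmatropic shift of an acyl group around a cyclopentadiene ring.

The ring of the reactant has five carbons. Within it C2 is the one saturated atom, and C3-C7 and C5-C1 are the two double bonds, linked by the single bond C7-C5. C2 is also a stereocentre as drawn, with four different groups on it. C9 is the atom that changes its partner: the bond C9-C2 breaks and the new bond C9-C3 forms. C9 keeps its methyl group and its oxygen. Four ring bonds change their order. C2-C1 rises to a double bond and C7-C5 rises to a double bond. C3-C7 drops to a single bond and C5-C1 drops to a single bond. No hydrogen changes its atom, and the single ring bond between C2 and C3 stays as drawn.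

The product `C[C:9](=O)[C@@H:3]1[CH:7]=[C:5](c2ccc(F)cc2)[CH:1]=[C:2]1C` has the new double bonds C2-C1 and C7-C5. Its saturated ring atom is C3, which now bears the acetyl group and its hydrogen and is the stereocentre as drawn. C2 keeps the methyl group as its one substituent, and C5 keeps the para-fluorophenyl group.

Barriers from the reactant at its lowest located minimum, in electronic energy, in the gas phase, on geometries optimised at B3LYP-D3(BJ)/def2-SVP. This step's barrier is 18.9 kcal/mol at B3LYP-D3(BJ)/def2-SVP and 19.2 kcal/mol at B3LYP-D3(BJ)/def2-TZVP: it moves by +0.3 kcal/mol. In its class, 136 steps computed alike, the same change comes to +0.3 kcal/mol in the median and to between -0.4 kcal/mol and +0.8 kcal/mol in eight of ten: this step lies inside that span. The class's median move, +0.3 kcal/mol, is small: what counts on a next step of this class computed alike is the allowance: the barrier at B3LYP-D3(BJ)/def2-SVP with the median added came within 0.7 kcal/mol of the barrier at B3LYP-D3(BJ)/def2-TZVP in eight of ten or more of these steps. On this step itself 18.9 kcal/mol with the median added gives 19.2 kcal/mol, 0.0 kcal/mol from the 19.2 kcal/mol at B3LYP-D3(BJ)/def2-TZVP: within that allowance; taken as it is, the barrier at B3LYP-D3(BJ)/def2-SVP misses that at B3LYP-D3(BJ)/def2-TZVP by 0.3 kcal/mol; this step is itself among the 136 steps counted.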